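The groups next to the metal come first, and the drawing carries them: `[Rh+2:2]<-1<-2<-3<-4(<-[n:3]5c(cc6c(c5-c5cccc([cH:4]5)O)cccc6)-c5ccc(cc5)OC)([O:6]C(C)=[O:5])<-[cH]5[cH]4[cH]3[cH]1[cH-]25>>[Rh+2:2]<-1<-2<-3<-4<-5(<-[cH]6[cH]1[cH]4[cH-]2[cH]63)([c:4]1c(cccc1-c1c2ccccc2cc(-c2ccc(OC)cc2)[n:3]15)O)<-[O:6]=C(C)[OH:5]`. At the start Rh2 carries cyclopentadienyl and acetate. The acetate holds Rh2 through O6 while O5 hangs free, and N3 of an isoquinoline ring lends to the same metal. Arrows mark ligand atoms that lend electrons to the metal, and arrows from neighbouring carbons stand for one side-on hold. Coordinates and energies were obtained with a neural network potential, OrbMol v2. The carbon beside N3 bears a hydroxyphenyl ring, and on the other side of N3 the isoquinoline carries a methoxyphenyl group. C4, which holds H4, lies in the hydroxyphenyl ring between the carbon linked to the isoquinoline and the carbon with the hydroxy group. The step is a metalation of an aromatic carbon by rhodium, with the proton passed to a bound carboxylate. In the drawing Rh2-C4 and H4-O5 form while C4-H4 breaks. In the end form the acetate has become acetic acid, still on Rh2 through O6, and Rh2, N3 and C4 share a new ring with the carbons that join the aryl ring to the isoquinoline. The hydroxy and methoxy groups keep their bonds throughout.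

The drawing leaves several matters open. Where does C4 stand before the step begins? At the start C4 is within reach of Rh2, a contact that is not drawn. Does opening the acetate belong to the barrier? Opening the carboxylate chelate comes before this step and is not in the barrier. What charge does the system carry? The whole holds a single positive charge overall, with no counterion.

Now the shape at the three points. How far has the metal reached C4? At the transition state Rh2-C4 reads 2.18 Å; it is 2.44 Å in the first minimum and 2.03 Å in the second minimum. How far has the hydrogen travelled? C4-H4 passes from 1.09 Å in the first minimum to 1.28 Å in the transition state. H4-O5 passes from 1.35 Å in the transition structure to 0.99 Å in the second minimum. Does the acetate keep its hold while it takes the hydrogen? At the transition state Rh2-O6 stands at 2.08 Å; it is 2.03 Å in the first minimum and 2.15 Å in the second minimum. Does the hydrogen cross in a straight line? The angle C4-H4-O5 measures 170° in the transition structure. What angles does the metal hold around C4? The angle O6-Rh2-C4 is 97° at the saddle point. The angle N3-Rh2-C4 moves from 78° at the saddle point to 79° in the second minimum.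

The energies come last. OrbMol v2 was fitted to ωB97M-V/def2-TZVPD; a small network trained at that level on like steps corrected its electronic energies. The electronic energies include no zero-point energy, while a hydrogen moves in this step. Gas-phase electronic energy is meant, counted from the starting minimum. The step passes over a 5.6 kcal/mol barrier. One initial conformer lies behind the barrier. Counted from the start, the final form is 8.3 kcal/mol lower.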